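Question: how does `[H]/N=C\N(O)COC=C` lose formaldehyde in a single step, which bonds change when along the path, and how high is the barrier?

Start from the drawn structure, `[H]/N=C\[N:7](O)[CH2:2][O:3][CH:9]=C`. N7 carries three groups: a hydroxyl group, the carbon of an imine unit, and the methylene carbon C2. C2 is bonded on its other side to the ether oxygen O3, and O3 is bonded to C9, the inner carbon of a vinyl group. The products are `[CH2:2]=[O:3]` and `[H]/N=C\[N:7](O)[CH:9]=C`. To get there, N7-C9 forms, C9-O3 breaks and C2-N7 breaks, while C2-O3 rises to a double bond. The four atoms N7, C2, O3 and C9 make up the ring of the transition state.

What would one expect from the structures alone? The forecaster reasoned that the lone pair of O3 would assist the loosening of the bond between C2 and N7. It reasoned further that the nitrogen would swing over and begin to bond to C9 while O3 was still attached there, so that the new bond should change before the carbon-oxygen bond of the vinyl ether lets go. From this the forecaster inferred that the path would show a plateau like a hidden intermediate, that is, that it would run in two stages through one transition state. The forecaster thought that bond breaking and bond making would both be partly developed at the top, so the transition state should be central. The forecaster argued that a four-centre shift would suffer from poor orbital overlap, and it guessed the barrier from that.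

Now the calculation. For the conventions, what follows is electronic energy at B3LYP-D3(BJ)/def2-SVP in the gas phase wherever nothing else is named, with each barrier counted from the minimum at the reactant end of the path; in addition, the charges are IAO charges and the bond orders are of Wiberg's kind, in the IAO basis.

Where is the top of the path? The transition state comes at 34% of the stretch of the path in which the bonds change. The climb to it is a barrier in electronic energy above the minimum at the reactant end of the path at B3LYP-D3(BJ)/def2-SVP in the gas phase that comes to 65.7 kcal/mol. Single points on the same geometries give a barrier in electronic energy above the minimum at the reactant end of the path at ωB97M-V/def2-TZVP//B3LYP-D3(BJ)/def2-SVP in the gas phase that comes to 62.8 kcal/mol. On the height, the blind forecast of 38.0 kcal/mol for the barrier in electronic energy above the minimum at the reactant end of the path at B3LYP-D3(BJ)/def2-SVP in the gas phase lies 27.7 kcal/mol under the calculated value. As to where the saddle point stands among the bond changes, the blind forecast that the transition state would be central holds: judged by how far the bond changes have come, the transition state is central.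

Which of the bonds at C9 moves when? N7-C9 is half changed at 31% of the stretch of the path in which the bonds change, and C9-O3 is half changed at 33% of that stretch. Concerning that sequence, the blind forecast that N7-C9 would change before C9-O3 along the path does not hold: along the path N7-C9 and C9-O3 change together.

The third bond is the one from the methylene carbon to nitrogen. Along the path N7-C9 changes before C2-N7, and along the path C2-N7 lags behind C9-O3. Beyond the saddle point the thing to look at is how the exchange at C9 stands against the hold of N7 on C2: at 52% of the stretch of the path in which the bonds change the electronic energy at B3LYP-D3(BJ)/def2-SVP in the gas phase is 56.4 kcal/mol above the minimum at the reactant end of the path, with N7-C9 at 1.54 Å (bond order 0.87), C9-O3 at 2.03 Å (0.20), C2-N7 at 1.60 Å (0.71).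

Does this make separate stages? The blind forecast that the path would run in two stages does not hold: the path runs in one stage.

What remains is the departure of formaldehyde. At the product end the thing to look at is the distances from C2 and O3 to the rest of the molecule: at 99% of the stretch of the path in which the bonds change the electronic energy at B3LYP-D3(BJ)/def2-SVP in the gas phase is 22.3 kcal/mol above the minimum at the reactant end of the path, with N7-C9 at 1.41 Å (bond order 1.04), C9-O3 at 2.63 Å (0.01), C2-N7 at 2.25 Å (0.12).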